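`CC(=O)[CH2:7][O:4][N:9](C)C`

Student: What happens to the barrier when the group on C7 is changed from acetyl to hydroxy?

Look at the drawings before any number. The acetyl member is `CC(=O)[CH2:7][O:4][N:9](C)C>>CC(=O)[CH2:7][N+:9](C)(C)[O-:4]`, and the hydroxy member is `C[N:9](C)[O:4][CH2:7]O>>C[N+:9](C)([O-:4])[CH2:7]O`. In each reactant the methylene carbon C7 is bonded to O4, and O4 is bonded to N9, which carries two methyl groups. In each product C7 is bonded to N9, the nitrogen has a formal positive charge, and O4 has a formal negative charge. C7-N9 forms and C7-O4 breaks, while O4 and N9 are bonded in both drawings, so the three reacting atoms make a ring of three at the saddle point. The varied group sits directly on C7, the one atom that belongs to both changing bonds.

From the structures alone, the forecaster pictured a migrating carbon with radical-like or cation-like character. It reasoned that negative charge would gather on O4 beside it. The forecaster thought the carbonyl of the acetyl group could spread an unpaired electron on C7, but that it would give no help to cationic character there. For the hydroxy group, the forecaster reasoned that the lone pair on its oxygen could donate into C7 and would weaken the bond to O4 in the reactant. It also expected the hydroxyl hydrogen to reach toward O4 and steady the charge building there. The hydroxy member was therefore expected to have the clearly lower barrier.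

Now an energy is needed, and its convention comes with it: barriers are counted from the reactant as the data set optimised it on its own; unless something else is named they are given in electronic energy, in the gas phase, at B3LYP-D3/TZVP. The energies are the RGD1 data set's own, at B3LYP-D3/TZVP; the set assigned each saddle point to its reaction with a trained classifier and reports no path followed from any of them at a DFT level; bond orders and charges are ours, at B3LYP-D3(BJ)/def2-SVP on the data set's geometries. For the pair, the calculation gives that the barrier in electronic energy at B3LYP-D3/TZVP in the gas phase (above the reactant as the data set optimised it on its own) of the acetyl member lies 3.5 kcal/mol above that of the hydroxy member. On which member lies below: the blind forecast that the hydroxy member would have the lower barrier holds: the barrier in electronic energy at B3LYP-D3/TZVP in the gas phase (above the reactant as the data set optimised it on its own) for the acetyl member, 69.7 kcal/mol, is higher than that for the hydroxy member, 66.2 kcal/mol. On the size of the gap: the blind forecast of 5.0 kcal/mol for the gap by which the hydroxy member would lie below the other, both barriers taken in electronic energy at B3LYP-D3/TZVP in the gas phase (above the reactant as the data set optimised it on its own), came out 1.5 kcal/mol too large, which counts as a hit.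

Next, set the two saddle points side by side. The forecaster's argument turned on the bond from C7 to O4. For that bond the calculation gives that C7-O4 at the transition state of the hydroxy member, 1.95 Å, is longer than that bond at the transition state of the acetyl member, 1.91 Å. The other quantities need a definition: bond orders are Wiberg bond orders in the IAO basis, at B3LYP-D3(BJ)/def2-SVP on the data set's geometries. With that in hand, the two members are about the same in the C7-N9 distance, the share of its change in bond order that C7-N9 has made and the share of its change in bond order that C7-O4 has made, all at the transition state. Within the hydroxy member, at the transition state of the hydroxy member, C7-O4 is further along than C7-N9. On position, the transition state is central in both members. The product side remains, and there the calculation gives that the reaction energy in electronic energy at B3LYP-D3/TZVP in the gas phase (between the molecules of the two sides, each as the data set optimised it on its own) for the hydroxy member, 10.7 kcal/mol, is lower than that for the acetyl member, 12.8 kcal/mol.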